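Take nothing on trust; start with what is drawn. The reactant end of the path holds the two partners of this step: `C[N-:8][N+:7]#[C:2]C(F)(F)F.Clc1ccc(C[C:9]#[CH:5])cc1>>C[n:8]1[n:7][c:2](C(F)(F)F)[c:9](Cc2ccc(Cl)cc2)[cH:5]1`. The step drawn here, read from left to right, is a 1,3-dipolar cycloaddition of a nitrile imine to an alkyne.

In the left partner, N8 carries a methyl group and a formal negative charge. Its neighbour N7 carries a formal positive charge and is joined to C2 by a triple bond, and C2 bears the trifluoromethyl group. In the right partner, C9 and C5 share a triple bond; C5 bears a hydrogen, and C9 a methylene group leading to a chlorinated benzene ring. N7 stands between N8 and C2, so the ends of that chain are N8 and C2; the ends of the other triple bond are C9 and C5. On the right of the arrow, N8, N7, C2, C9 and C5 make up a ring of five atoms. Two bonds are new: C2-C9 forms and N8-C5 forms. The drawing fixes that pairing: the carbon with the trifluoromethyl group ends up beside the carbon with the methylene group, and the nitrogen with the methyl group beside the carbon with the hydrogen.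

A drawing gives connections and says nothing on heights or timing. Those need numbers, and numbers need terms: energies are given in electronic energy at B3LYP-D3(BJ)/def2-SVP in the gas phase and a barrier is counted from the complex of the two partners, unless something else is named. Likewise, the bond orders are of Wiberg's kind, in the IAO basis.

Look at C2 and C9, and at N8 and C5. How far apart are they? 3% into the stretch of the path in which the bonds change, the electronic energy at B3LYP-D3(BJ)/def2-SVP in the gas phase stands at 7.6 kcal/mol above the complex of the two partners; C2-C9 is 2.61 Å long (bond order 0.08), N8-C5 is 2.58 Å long (0.08).

Where does the transition state lie? The transition state comes at 22% of the stretch of the path in which the bonds change. And how high is it? The calculation finds a 10.4 kcal/mol barrier in electronic energy above the complex of the two partners at B3LYP-D3(BJ)/def2-SVP in the gas phase. Beside it stands a 12.9 kcal/mol barrier in electronic energy above the complex of the two partners at ωB97M-V/def2-TZVP//B3LYP-D3(BJ)/def2-SVP in the gas phase.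

How much of their change in bond order have the two forming bonds made at that point? At the transition state the two forming bonds stand, on average, at 16% of their change in bond order; under 40% counts as early and over 60% as late, so it is early; the per cent of the stretch measures something else, the place on the way. Is either of C2-C9 and N8-C5 further on there? At the transition state, C2-C9 and N8-C5 are about equally far along.

One point proves little to a sceptic, so the whole path has to be asked. Do C2-C9 and N8-C5 change together, or one after the other? Along the path C2-C9 and N8-C5 change together. The path has a single stage.

Now the same two pairs of atoms once more: what do C2-C9 and N8-C5 measure further along? 50% into the stretch of the path in which the bonds change, the electronic energy at B3LYP-D3(BJ)/def2-SVP in the gas phase stands at 6.1 kcal/mol below the complex of the two partners; C2-C9 is 2.02 Å long (bond order 0.66), N8-C5 is 2.01 Å long (0.62). From the point at 50% of that stretch the energy has 103.1 kcal/mol yet to fall to the minimum at the product end of the path. The calculation then gives a -109.2 kcal/mol reaction energy in electronic energy between the minima at the two ends of the path at B3LYP-D3(BJ)/def2-SVP in the gas phase.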